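What sits around the reacting atoms of `C/[N:8]=[C:6](\C)[CH:5]=[C:3]=[O:4]`? N8 carries a methyl group and is double-bonded to C6. C6 carries a methyl group too and is joined to C5. C5 bears one hydrogen and is double-bonded to C3. C3 is double-bonded to O4, a ketene unit at the end of the chain.

Which bonds does each path change? Path 1 runs `C/[N:8]=[C:6](\C)[CH:5]=[C:3]=[O:4]>>C[N:8]1[CH:5]2[C:3](=[O:4])[C:6]12C`. C6-C3 forms and C5-N8 forms. C5-C3 drops to a single bond, and C6-N8 drops to a single bond. The product `C[N:8]1[CH:5]2[C:3](=[O:4])[C:6]21C` holds two three-membered rings that share the bond between C5 and C6.

Path 2 runs `C/[N:8]=[C:6](\C)[CH:5]=[C:3]=O>>C[N:8]1[C:3](=O)[CH:5]=[C:6]1C`. N8-C3 forms. C6-C5 rises to a double bond, C5-C3 drops to a single bond, and C6-N8 drops to a single bond. The product `C[C:6]1=[CH:5][C:3](=O)[N:8]1C` has a four-membered ring of N8, C3, C5 and C6, and the carbonyl oxygen stays on C3.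

What would one expect from these structures alone? The forecaster reasoned that the lone pair on N8 would attack the electrophilic ketene carbon C3. The forecaster reasoned that the conjugated frame would hold these two atoms within reach of each other. The forecaster thought that path 1 would have to fold the chain to bring its atoms together. The forecaster argued that this double closure would break up the whole conjugated system and end in a cage with a carbonyl on a three-membered ring. The forecaster expected that path 2 would have the lower barrier, and it also guessed the size of the gap between the two barriers.

The level is ωB97M-V/def2-TZVP//B3LYP-D3(BJ)/def2-SVP in the gas phase and the energies are given in electronic energy, unless something else is named; a barrier is counted from the minimum at the reactant end of the path. On the order of the two paths, the blind forecast that path 2 would have the lower barrier holds: the barrier in electronic energy above the minimum at the reactant end of the path at ωB97M-V/def2-TZVP//B3LYP-D3(BJ)/def2-SVP in the gas phase on path 2, 15.1 kcal/mol, is lower than that on path 1, 75.6 kcal/mol. The blind forecast of 30.0 kcal/mol for the gap by which path 2 would lie below the other, both barriers taken in electronic energy above the minimum at the reactant end of the path at ωB97M-V/def2-TZVP//B3LYP-D3(BJ)/def2-SVP in the gas phase, came out 30.5 kcal/mol too small.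

How far have the bonds come at each saddle point? By bond order is meant the Wiberg bond order in the IAO basis, at B3LYP-D3(BJ)/def2-SVP. The transition state is central in both paths.

Path 1 has two forming bonds to follow. C6-C3 has made 68% of its change in bond order at the transition state of path 1, and C5-N8 has made 48% of its change in bond order. On average the two forming bonds stand at 58% of their change in bond order, with a synchronicity of 0.83 at the transition state of path 1.

Path 2 has one forming bond to follow, and the reacting atoms form a ring of four atoms at its transition state. N8-C3 has made 51% of its change in bond order at the transition state of path 2.

Where do the products lie relative to the reactant? The reaction energy in electronic energy between the minima at the two ends of the path at ωB97M-V/def2-TZVP//B3LYP-D3(BJ)/def2-SVP in the gas phase on path 1, 46.7 kcal/mol, is higher than that on path 2, 3.6 kcal/mol.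

What do the calculations that supplied the geometries give for the barriers on their own? Path 1 shows a barrier of 75.3 kcal/mol in electronic energy above the minimum at the reactant end of the path at B3LYP-D3(BJ)/def2-SVP in the gas phase on path 1. Path 2 shows a barrier of 13.5 kcal/mol in electronic energy above the minimum at the reactant end of the path at B3LYP-D3(BJ)/def2-SVP in the gas phase on path 2.

What remains is the verdict on the fork. Path 2 is favoured over path 1, of the paths computed, and the barrier in electronic energy above the minimum at the reactant end of the path at ωB97M-V/def2-TZVP//B3LYP-D3(BJ)/def2-SVP in the gas phase of path 2 lies 60.5 kcal/mol below that of path 1.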